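`O=C(C(F)(F)F)/[CH:4]=[CH:1]/[CH:3]=[CH:5]/CCC[CH:6]=[CH2:9]`

Note to self: this one is about which number gets to be called the barrier. C4 carries the trifluoroacetyl group and sits at one end of the conjugated chain C4, C1, C3, C5. C5 at the other end bears a three-carbon tether that runs to C6, and C6 is doubly bonded to the terminal methylene C9. The reaction as drawn is `O=C(C(F)(F)F)/[CH:4]=[CH:1]/[CH:3]=[CH:5]/CCC[CH:6]=[CH2:9]>>O=C(C(F)(F)F)[C@@H:4]1[CH2:9][C@H:6]2CCC[C@@H:5]2[CH:3]=[CH:1]1`. The step drawn here, read from left to right, is an intramolecular Diels-Alder reaction.

Two bonds form, C5-C6 and C4-C9. C3-C1 rises to a double bond, while C5-C3, C1-C4 and C6-C9 each drop to a single bond. The product has a five-membered ring fused to a six-membered ring. The transition state of interest has a trans ring fusion, and its carbonyl group on C4 is s-cis, with the oxygen on the same side of its bond to C4 as the double bond C1-C4.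

The forecaster reasoned that the trifluoroacetyl group would make the diene electron-poor. It reasoned that this should hold the barrier below that of an unactivated pair. It thought the short tether would bring the alkene to C5 at small cost. The forecaster argued that a trans fusion would cost the transition state energy against a cis one. For the overall step, the forecaster reasoned that two new single bonds in place of two pi bonds should release energy. It reasoned that the fused rings, the lost conjugation of carbonyl and diene and the trans fusion should give some of that back.

Now the height of the step. What follows is electronic energy at ωB97M-V/def2-TZVP on geometries from B3LYP-D3(BJ)/def2-SVP in the gas phase wherever nothing else is named, with each barrier counted from the reactant at its lowest located minimum. The climb comes out as a barrier of 26.7 kcal/mol in electronic energy above the reactant at its lowest located minimum at ωB97M-V/def2-TZVP//B3LYP-D3(BJ)/def2-SVP in the gas phase. The blind forecast of 25.0 kcal/mol for the barrier in electronic energy above the reactant at its lowest located minimum at ωB97M-V/def2-TZVP//B3LYP-D3(BJ)/def2-SVP in the gas phase was 1.7 kcal/mol too low, which counts as a hit.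

Next on the ladder stands a barrier of 27.8 kcal/mol in electronic energy with zero-point energy above the reactant at its lowest located minimum at ωB97M-V/def2-TZVP//B3LYP-D3(BJ)/def2-SVP in the gas phase. The enthalpy of activation is the heat content of the transition state minus that of the reactant: electronic energy plus zero-point and thermal energy plus the pressure-volume term. The calculation has a barrier of 26.3 kcal/mol in enthalpy above the reactant at its lowest located minimum at ωB97M-V/def2-TZVP//B3LYP-D3(BJ)/def2-SVP in the gas phase. Going from electronic energy to enthalpy at B3LYP-D3(BJ)/def2-SVP in the gas phase moves the barrier, counted from the reactant at its lowest located minimum, by 0.4 kcal/mol, which counts as about the same.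

Free energy comes next, with a barrier of 31.3 kcal/mol in free energy (harmonic, 1 atm) above the reactant at its lowest located minimum at ωB97M-V/def2-TZVP//B3LYP-D3(BJ)/def2-SVP in the gas phase. The treatment of the low modes brings a barrier of 30.0 kcal/mol in free energy (low modes after Grimme, 1 atm) above the reactant at its lowest located minimum at ωB97M-V/def2-TZVP//B3LYP-D3(BJ)/def2-SVP in the gas phase. The standard state is the last thing to vary, and the harmonic treatment there has a barrier of 31.3 kcal/mol in free energy (harmonic, 1 M) above the reactant at its lowest located minimum at ωB97M-V/def2-TZVP//B3LYP-D3(BJ)/def2-SVP in the gas phase. Its partner is a barrier of 30.0 kcal/mol in free energy (low modes after Grimme, 1 M) above the reactant at its lowest located minimum at ωB97M-V/def2-TZVP//B3LYP-D3(BJ)/def2-SVP in the gas phase.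

The path ends with a reaction energy in electronic energy between the minima at the two ends of the path at ωB97M-V/def2-TZVP//B3LYP-D3(BJ)/def2-SVP in the gas phase that comes to -34.0 kcal/mol. The same path also has a reaction energy in electronic energy between the minima at the two ends of the path at B3LYP-D3(BJ)/def2-SVP in the gas phase that comes to -28.1 kcal/mol. The step closes with a reaction energy in electronic energy between the separate, relaxed molecules of the two sides at ωB97M-V/def2-TZVP//B3LYP-D3(BJ)/def2-SVP in the gas phase that comes to -30.3 kcal/mol. The blind forecast of -33.0 kcal/mol for the reaction energy in electronic energy between the separate, relaxed molecules of the two sides at ωB97M-V/def2-TZVP//B3LYP-D3(BJ)/def2-SVP in the gas phase was 2.7 kcal/mol too low.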